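`CC(C)Oc1ccc([N:4]2[CH2:5][C:1]2(C#N)C#N)cc1`

Two cyano groups sit on C1, two hydrogens on C5 and an aryl group on N4, and that benzene ring has an isopropoxy group on the carbon opposite the one bonded to nitrogen: `CC(C)Oc1ccc([N:4]2[CH2:5][C:1]2(C#N)C#N)cc1>>CC(C)Oc1ccc([N+:4](=[CH2:5])[C-:1](C#N)C#N)cc1`. As drawn, from left to right, this step is a ring opening of an aziridine to an azomethine ylide.

Start with the reactant. It holds a three-membered ring of one nitrogen and two carbons, and everything else hangs off that ring. N4 has three neighbours: C1, C5 and the aryl carbon. It carries no hydrogen. C1 has four neighbours: N4, C5 and the two cyano carbons, which leaves it with no hydrogen either. C5 is the plain ring methylene, with N4 and C1 as its only neighbours besides its two hydrogens. The isopropoxy group reaches the benzene ring through its oxygen, and the other neighbour of that oxygen is a carbon bearing two methyl groups. Nothing in the reactant carries a formal charge.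

Now the changes. C1-C5 breaks, and that one cut opens the ring. N4-C5 rises to a double bond. The product is an open chain: C5 is a methylene end double-bonded to N4, N4 bears a formal plus charge, and C1 bears a formal minus charge and keeps both cyano groups. N4 and C1 stay joined by a single bond. The aryl group stays on N4, its isopropoxy group stays untouched, and the two sides hold the same atoms, one an isomer of the other.

On geometries from B3LYP-D3(BJ)/def2-SVP throughout: electronic energies in the gas phase, with barriers from the reactant at its lowest located minimum. +0.6 kcal/mol: by so much this step's barrier moves from B3LYP-D3(BJ)/def2-SVP, 23.7 kcal/mol, to B3LYP-D3(BJ)/def2-TZVP, 24.3 kcal/mol. The class's own record, 57 steps computed alike: a median move of +0.6 kcal/mol, eight of ten from 0.0 kcal/mol to +0.6 kcal/mol: this step lies at the upper edge of that span. The barrier at B3LYP-D3(BJ)/def2-SVP with the class's median added came within 0.6 kcal/mol of the barrier at B3LYP-D3(BJ)/def2-TZVP in eight of ten or more of these steps: allow for as much on a next step of the class. For this step the sum is 24.3 kcal/mol and the barrier at B3LYP-D3(BJ)/def2-TZVP 24.3 kcal/mol: 0.0 kcal/mol apart, within the allowance. B3LYP-D3(BJ)/def2-TZVP puts this step's barrier too low: on the same geometries ωB97M-V/def2-TZVP gives 31.6 kcal/mol.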